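Take a look with me at this reaction: `CC[N+:4](=[CH2:3])[O-:1].Fc1ccccc1[C:7]#[CH:8]>>CC[N:4]1[CH2:3][CH:8]=[C:7](c2ccccc2F)[O:1]1`. The forecaster's first thought was that C3 would be open to approach and that C8 would be the exposed end of the triple bond. The forecaster reasoned that the aryl ring on C7 would hold back the bond to O1.

As drawn, from left to right, this step is a 1,3-dipolar cycloaddition of a nitrone to an alkyne. Partner A is `[CH2:3]=[N+:4]([O-:1])CC`, which bears O1, C3 and N4, and partner B is `[CH:8]#[C:7]c1ccccc1F`, which bears C7 and C8.

Notice what you can read straight off the drawing. C3-C8 and O1-C7 are the new bonds, and the product holds a ring of five atoms: O1, N4, C3, C8 and C7. C3-N4 drops to a single bond, and the triple bond between C7 and C8 becomes a double bond.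

What would the saddle point look like? The forecaster reasoned that the two new bonds join very different partners, so it expected them to form unevenly. It reasoned that C3-C8 would be the more advanced of the two, and it expected O1-C7 to trail, with a definite distance in mind for each. How high would the climb be? The forecaster thought that the ordered arrangement of the partners would cost freedom of motion on top of the bond changes. It then guessed a figure for the barrier above the complex of the two partners. The forecaster judged that bond formation would have got only partway and that the alkyne carbons would have bent only moderately. It concluded that the transition state would be central.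

Now you turn to the calculation. The path has a single stage, and its saddle point carries a single imaginary frequency of 403i cm-1. Start with the geometry. The optimised structure has C3-C8 measuring 2.08 Å at the transition state, and the forecast of 2.18 Å for C3-C8 is 0.10 Å longer than the calculated value and counts as a hit. And the other new bond? Here you find O1-C7 measuring 2.31 Å. The forecast of 2.40 Å for O1-C7 is 0.09 Å longer than the calculated value and counts as a hit. Where do these two bonds end up? The path closes with C3-C8 measuring 1.50 Å at the product end of the path and O1-C7 measuring 1.37 Å.

How far have the bonds come at the saddle point? For this question, by bond order is meant the Wiberg bond order in the IAO basis, by charge the IAO charge, at B3LYP-D3(BJ)/def2-SVP. You can read C3-C8 with a bond order of 0.41 at the transition state and O1-C7 with a bond order of 0.23. C3-C8 has covered 40% of the way to its product bond order, and O1-C7 has covered 22% of the way to its product bond order. On average the two forming bonds stand at 31% of their change in bond order. The blind forecast that the transition state would be central does not hold: the saddle point is early.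

What about the motion across the saddle point? Of the stretching of the two forming bonds in the imaginary mode, C3-C8 makes up 79%. Which pair of frontier orbitals should you look at? The gap from the HOMO of partner A to the LUMO of partner B at B3LYP-D3(BJ)/def2-SVP, 4.8 eV, is smaller than the gap from the HOMO of partner B to the LUMO of partner A at B3LYP-D3(BJ)/def2-SVP, 6.0 eV. And which way has charge moved? Partner A has given up 0.06 e of charge at the transition state, and partner B has taken up 0.06 e of charge at the transition state.

That leaves the energies. Unless something else is named, barriers are counted from the complex of the two partners and given in free energy (harmonic, 1 atm), in the gas phase, at ωB97M-V/def2-TZVP//B3LYP-D3(BJ)/def2-SVP. For the step as a whole, the calculation gives a -39.0 kcal/mol reaction energy between the minima at the two ends of the path, in free energy (harmonic, 1 atm) at ωB97M-V/def2-TZVP//B3LYP-D3(BJ)/def2-SVP in the gas phase. And how high is the climb to the saddle point? The barrier in free energy (harmonic, 1 atm) above the complex of the two partners in the gas phase, always with the saddle point and the minima on both sides as optimised at B3LYP-D3(BJ)/def2-SVP, comes to 16.7 kcal/mol at B3LYP-D3(BJ)/def2-SVP, 19.4 kcal/mol at B3LYP-D3(BJ)/def2-TZVP, 21.2 kcal/mol at M06-2X/def2-TZVP, 15.0 kcal/mol at PBE0-D3(BJ)/def2-SVP and 20.9 kcal/mol at ωB97M-V/def2-TZVP. The blind forecast of 28.0 kcal/mol for the barrier in free energy (harmonic, 1 atm) above the complex of the two partners at ωB97M-V/def2-TZVP//B3LYP-D3(BJ)/def2-SVP in the gas phase lies 7.1 kcal/mol over the calculated value.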